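Student: What happens along the path of this step, `CCC(=O)c1cc[c:2]([O:3][C:1](C)=[S:7])cc1>>CCC(=O)c1cc[c:2]([S:7][C:1](C)=[O:3])cc1`, and how do I read it?

Tutor: C2-S7 has to form and C2-O3 has to break. Take it slowly, and read the drawing from left to right. As drawn, from left to right, this step is a 1,3 shift of an aryl group from oxygen to sulfur in O-aryl thiono compounds.

Start on the left. C2 is a carbon of the benzene ring, and the same ring also carries a ketone with an ethyl group on it. O3 links C2 to C1. C1 bears a methyl group and a double bond to S7. Now go to the right. S7 links C2 to C1, and C1 bears the same methyl group and a double bond to O3. The ring, the ketone and the methyl group look the same on both sides of the arrow. C1 is attached to O3 and to S7 on both sides as well, so the change at C1 lies in the kind of bond: O3-C1 rises to a double bond, and C1-S7 drops to a single bond. You can see that O3 and S7 swap roles. O3 starts as the link between the ring and C1 and ends as the atom double-bonded to C1, and S7 does the reverse.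

Along the path we want to know where the atoms around C2 stand, where the transition state lies and how high the barrier is. Two conventions come in here. The setting, unless another is named: electronic energy, B3LYP-D3(BJ)/def2-SVP, the gas phase, with a barrier measured from the minimum at the reactant end of the path. Also, by bond order is meant the Wiberg bond order in the IAO basis, by charge the IAO charge.

Take C2 and its distances to S7 and O3. In the calculation, the point at 3% of the stretch of the path in which the bonds change has an electronic energy at B3LYP-D3(BJ)/def2-SVP in the gas phase of 15.6 kcal/mol above the minimum at the reactant end of the path, with 2.58 Å for C2-S7 (bond order 0.07), 1.45 Å for C2-O3 (0.91). Stay with C2, S7 and O3. The point at 49% of that stretch has an energy of 40.0 kcal/mol, with 2.26 Å for C2-S7 (bond order 0.56), 1.84 Å for C2-O3 (0.45). The path goes on beyond the point at 49% of that stretch: the energy there is still 50.8 kcal/mol above the minimum at the product end of the path. The step has a reaction energy of -10.8 kcal/mol in electronic energy between the minima at the two ends of the path at B3LYP-D3(BJ)/def2-SVP in the gas phase.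

Where does the transition state lie? At the transition state the two forming and breaking bonds stand, on average, at 53% of their change in bond order; under 40% counts as early and over 60% as late, so it is central; the per cent of the stretch measures something else, the place on the way. The path runs in one stage.

How high is the barrier? The calculation gives a barrier of 40.0 kcal/mol in electronic energy above the minimum at the reactant end of the path at B3LYP-D3(BJ)/def2-SVP in the gas phase, next to a barrier of 41.9 kcal/mol in electronic energy above the minimum at the reactant end of the path at ωB97M-V/def2-TZVP//B3LYP-D3(BJ)/def2-SVP in the gas phase.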